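Let us start with what is drawn. On one side we have propene, `C=[CH:3]C`: C3 is the internal alkene carbon, and it carries a methyl group, the double bond to the methylene end, and H3. On the other side stands `C[C:9](=O)[O:6]O`: C9 is the acyl carbon, bearing a methyl group, the carbonyl oxygen, and O6, which in turn is tied to a second oxygen that carries a hydrogen. The products are `C=[C:3](C)[C:9](C)=O` and `O[OH:6]`. Reading across, C9-C3 forms and O6-H3 forms, while C3-H3 breaks and C9-O6 breaks. Four atoms, C3, H3, O6 and C9, trade partners, so the reacting atoms close a ring of four at the saddle point.

What would one anticipate from the drawing alone? The forecaster reasoned that nothing in either partner is usefully acidic or basic. It thought the vinylic bond to hydrogen strong, O6 a poor base, and the acyl carbon only moderately electrophilic. A four-centre exchange that cleaves a carbon-hydrogen and a carbon-oxygen bond at once should then be demanding, so the forecaster expected a high barrier. On the sequence, the forecaster argued that the alkene pi electrons would begin to bond to C9 while the carbonyl oxygen accepts density. It reasoned that the hydrogen would have no cause to move until C3 had started to become saturated and O6 had begun to detach. The forecaster concluded that the carbon-carbon bond would change before the new bond from oxygen to hydrogen, giving a single transition state but a path in two recognizable stages. Since the forecaster judged the step roughly thermoneutral, it expected a transition state in the middle of the coordinate.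

Now we walk the path. Two conventions go on the board before any value. For energies: unless something else is named, an energy here is an electronic energy at B3LYP-D3(BJ)/def2-SVP in the gas phase, and a barrier is counted from the complex of the two partners. For the bonding measures: the bond orders are of Wiberg's kind, in the IAO basis and the charges are IAO charges.

We go straight to the top of the profile and look at all four edges of the ring at once. There, 59% into the stretch of the path in which the bonds change, the electronic energy at B3LYP-D3(BJ)/def2-SVP in the gas phase stands at 66.5 kcal/mol above the complex of the two partners; C9-C3 is 1.98 Å long (bond order 0.41), O6-H3 is 1.32 Å long (0.32), C3-H3 is 1.30 Å long (0.47), C9-O6 is 1.92 Å long (0.38). In the optimised saddle point, then, the climb amounts to a 66.5 kcal/mol barrier in electronic energy above the complex of the two partners at B3LYP-D3(BJ)/def2-SVP in the gas phase. A single-point refinement on the same geometry yields a 71.9 kcal/mol barrier in electronic energy above the complex of the two partners at ωB97M-V/def2-TZVP//B3LYP-D3(BJ)/def2-SVP in the gas phase. As to the height: the blind forecast of 55.0 kcal/mol for the barrier in electronic energy above the complex of the two partners at B3LYP-D3(BJ)/def2-SVP in the gas phase came out 11.5 kcal/mol too low.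

Where on the coordinate are we standing? The blind forecast that the transition state would be central holds: judged by how far the bond changes have come, the transition state is central.

How do the four edges compare at this point? The calculation finds that C9-C3 and O6-H3 are about equally far along at the transition state, and that at the transition state, C9-C3 is less advanced than C9-O6. Concerning the sequence of the two forming bonds, the blind forecast that C9-C3 would change before O6-H3 along the path has the numbers leaning in its favour: the bond orders at the transition state put C9-C3 slightly ahead, though not by enough on every measure for a firm call.

What remains is the far side of the hill. We look at where H3 has settled, at how close C9 has come to C3, and at how distant O6 now is from C9. Near the product end, 99% into the stretch of the path in which the bonds change, the electronic energy at B3LYP-D3(BJ)/def2-SVP in the gas phase stands at 25.5 kcal/mol above the complex of the two partners; C9-C3 is 1.63 Å long (bond order 0.91), O6-H3 is 0.98 Å long (0.81), C3-H3 is 2.05 Å long (0.03), C9-O6 is 2.16 Å long (0.10).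

That leaves the overall form of the path. The blind forecast that the path would run in two stages does not hold: the path runs in one stage.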